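All the forecaster had to go on was the drawn reaction, `F/[CH:7]=[CH:2]/COC/[CH:4]=[CH:6]/[CH:9]=[CH2:1]>>F[C@@H:7]1[CH2:1][CH:9]=[CH:6][C@H:4]2COC[C@H:2]21`, the list of bonds that change, and the method and medium to be used. It had no geometry, no energy and no bond order. The drawing itself says a good deal. The open-chain ether `[CH2:1]=[CH:9]/[CH:6]=[CH:4]/COC/[CH:2]=[CH:7]/F` carries a butadiene unit at one end, running C4, C6, C9, C1, and a fluorine-bearing double bond, C7-C2, at the other. A chain of methylene, oxygen and methylene joins C2 to C4. In the product `F[C@@H:7]1[CH2:1][CH:9]=[CH:6][C@H:4]2COC[C@@H:2]12` two new bonds are drawn, C1-C7 and C4-C2. They close a six-membered carbon ring, and the ether chain becomes a five-membered ring fused to it. The path treated is the one with the cis transition state.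

The forecaster reasoned that the ether chain should pull C2 and C4 toward each other, so that C4-C2 would be the shorter of the two new bonds at the saddle point. It thought that the lone pairs of fluorine feed into the double bond, so that C7 would be reluctant to start bonding and C1-C7 would be the longer one. For the barrier, the forecaster argued that fluorine alone should give weak electronic help. It expected the chain to help by holding the two ends in one molecule, but it also expected a cost from closing the small ring in the same step. Both guessed lengths were thought to lie in the usual range for this kind of ring closure, so the forecaster judged that the saddle point would sit midway between the two ends of the path.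

Now to the optimised saddle point, taking the bond at the fluorinated carbon to begin with. The structure has C1-C7 at 2.22 Å at the transition state. On that distance, the forecast of 2.35 Å for C1-C7 came out 0.13 Å too long, which counts as a hit. The other new bond, the one that closes the ether ring, appears as C4-C2 at 2.27 Å. The forecast of 2.20 Å for C4-C2 came out 0.07 Å too short, which counts as a hit.

The question of cost needs a convention: energies are given in enthalpy at M06-2X/def2-TZVP//B3LYP-D3(BJ)/def2-SVP in the gas phase, unless something else is named, and a barrier is counted from the reactant at its lowest located minimum. The climb to the saddle point comes out as a barrier of 28.6 kcal/mol in enthalpy above the reactant at its lowest located minimum at M06-2X/def2-TZVP//B3LYP-D3(BJ)/def2-SVP in the gas phase. Set against this number, the blind forecast of 26.0 kcal/mol for the barrier in enthalpy above the reactant at its lowest located minimum at M06-2X/def2-TZVP//B3LYP-D3(BJ)/def2-SVP in the gas phase came out 2.6 kcal/mol too low. The product side lies at a -37.3 kcal/mol reaction energy in enthalpy between the separate, relaxed molecules of the two sides at M06-2X/def2-TZVP//B3LYP-D3(BJ)/def2-SVP in the gas phase.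

What remains is how much bonding has been done at the top of the climb. A word on the measures used: the charges are IAO charges and the bond orders are of Wiberg's kind, in the IAO basis, at B3LYP-D3(BJ)/def2-SVP. Bond by bond, C1-C7 has covered 36% of the way to its product bond order at the transition state, and C4-C2 has covered 33% of the way to its product bond order. Over the pair, the two forming bonds have made 35% of their change in bond order on average. As for where the saddle point lies along the path, the blind forecast that the transition state would be central does not hold: this is an early transition state.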